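`C[Si:1](C)(C)[C:5](c1cccc(Cl)c1)=[O:9]`

Start with the silicon atom, Si1. You see three methyl groups on it, and its fourth bond goes straight to C5. What does C5 carry? Three partners: Si1, the oxygen O9 through a double bond, and a six-membered benzene ring. That ring bears one chlorine, at the meta position counted from the ring carbon bonded to C5. O9 has C5 as its one neighbour. The three reacting atoms therefore stand in a row, Si1, C5, O9, with C5 in the middle. Here is the whole reaction with its labels: `C[Si:1](C)(C)[C:5](c1cccc(Cl)c1)=[O:9]>>C[Si:1](C)(C)[O:9][C:5]c1cccc(Cl)c1`.

The step drawn here, read from left to right, is a 1,2-shift of silicon from carbon to oxygen in an acylsilane.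

Which bonds change among these three atoms? Take them one at a time. Si1-C5 breaks. Si1-O9 forms, a new bond between two atoms that share none in the reactant. C5-O9 drops to a single bond. What does each reacting atom bear in the product? Si1 keeps its three methyl groups and has O9 as its fourth neighbour. O9 now bears two single bonds, one to Si1 and one to C5. C5 is left with two bonds, one to O9 and one to the benzene ring, and as drawn it has no hydrogen and no formal charge. What stays untouched? The three silicon-methyl bonds, the bond from C5 to the ring, and the ring with its chlorine. The two sides hold the same atoms, so this is one molecule rearranged: one reactant, one product, nothing added and nothing lost.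

Gas phase, electronic energies, barriers from the reactant at its lowest located minimum; the geometries come from B3LYP-D3(BJ)/def2-SVP. The barrier of this step: 33.5 kcal/mol at B3LYP/def2-SVP; 35.7 kcal/mol at B3LYP-D3(BJ)/def2-SVP; the move, +2.2 kcal/mol. Of its class 77 steps are computed alike: for them that move has a median of +1.4 kcal/mol, and eight of ten lie between +0.6 kcal/mol and +2.1 kcal/mol: this step lies over the upper end of that span. Add the class's median to a barrier at B3LYP/def2-SVP: in eight of ten or more of these steps the sum lay within 0.8 kcal/mol of the barrier at B3LYP-D3(BJ)/def2-SVP; on a next step of the class allow for as much. For this step the sum is 34.9 kcal/mol and the barrier at B3LYP-D3(BJ)/def2-SVP 35.7 kcal/mol: 0.8 kcal/mol apart, within the allowance; that allowance is the span's longer side: a step can lie beyond the nearer end of the span and within the allowance; taken as it is, the barrier at B3LYP/def2-SVP misses that at B3LYP-D3(BJ)/def2-SVP by 2.2 kcal/mol; this step is itself among the 77 steps counted.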